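Where between reactant and product does the saddle point of this step lie: `C[O:1][C:9]Cl.Clc1ccccc1[SiH3:3]>>C[O:1][C@H:9](Cl)[SiH2:3]c1ccccc1Cl`?

As drawn, from left to right, this step is an insertion of a singlet carbene into the Si-H bond of a hydrosilane.

Partner A is `C[O:1][C:9]Cl`, which bears O1 and C9, and partner B is `[SiH3:3]c1ccccc1Cl`, which bears Si3 and H3. As drawn, C9 holds two bonds, one to O1 and one to chlorine, and O1 also bears a methyl group. Si3 bears three hydrogens, H3 among them, and a benzene ring with a chlorine atom on the neighbouring ring carbon. The product has C9 bonded to O1, chlorine, Si3 and the former H3, so C9-Si3 and C9-H3 form and Si3-H3 breaks, all in the same step. Several questions are open. How long are these three bonds at the saddle point? Which partner gives up charge, and what does it cost to bend each partner into shape?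

The optimised saddle point, with a single imaginary frequency of 825i cm-1, has 2.80 Å for C9-Si3 and 1.22 Å for C9-H3 and 1.87 Å for Si3-H3 at the transition state. For comparison with the two ends of the path, the breaking bond begins as Si3-H3 at 1.49 Å at the reactant end of the path, and the new bond to hydrogen ends as C9-H3 at 1.10 Å at the product end of the path. What moves in the imaginary mode? Of the stretching of the three forming and breaking bonds in the imaginary mode, Si3-H3 makes up 80%.

To follow the change in each bond, note that bond orders are Wiberg bond orders in the IAO basis and charges are IAO charges, at B3LYP-D3(BJ)/def2-SVP. In the calculation, C9-H3 stands at 71% of its change in bond order at the transition state, and Si3-H3 stands at 71% of its change in bond order. C9-H3 and Si3-H3 are about equally far along at the transition state. For the remaining bond, C9-Si3 stands at 56% of its change in bond order at the transition state. The bond to the methoxy oxygen is drawn alike on both sides, and the saddle point has O1-C9 with a bond order of 1.24. The three forming and breaking bonds have made 66% of their change in bond order on average, and the transition state is late. The path runs in one stage.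

Which partner gives electrons? Partner B has given up 0.14 e of charge at the transition state, and partner A has taken up 0.14 e of charge at the transition state. Which pairing of frontier orbitals lies closer? Here, the gap from the HOMO of partner B to the LUMO of partner A at B3LYP-D3(BJ)/def2-SVP, 5.3 eV, is smaller than the gap from the HOMO of partner A to the LUMO of partner B at B3LYP-D3(BJ)/def2-SVP, 5.6 eV.

The energies come next, and the setting, unless another is named: electronic energy, ωB97M-V/def2-TZVP//B3LYP-D3(BJ)/def2-SVP, the gas phase, with a barrier measured from the complex of the two partners. What does the bending cost each partner? Computed at its own stated level, the electronic distortion energy of partner B at B3LYP-D3(BJ)/def2-SVP in the gas phase, 18.2 kcal/mol, is larger than that of partner A, 3.7 kcal/mol. Set against this distortion is an electronic interaction energy of -10.9 kcal/mol between the two distorted partners at the transition state at B3LYP-D3(BJ)/def2-SVP in the gas phase.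

How high is the barrier itself? The calculation gives a barrier that comes to 23.2 kcal/mol above the complex of the two partners, in electronic energy at ωB97M-V/def2-TZVP//B3LYP-D3(BJ)/def2-SVP in the gas phase. Where does the step end? It closes with a reaction energy of -57.2 kcal/mol between the minima at the two ends of the path, in electronic energy at ωB97M-V/def2-TZVP//B3LYP-D3(BJ)/def2-SVP in the gas phase.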